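`N#CC[C:4]1=[C:2](C(F)(F)F)[CH2:3][O:1][C:5](=O)[CH2:6]1`

What sits where? The ring has six atoms. C4 and C2 share the ring double bond. The trifluoromethyl group sits on C2, and the cyanomethyl group sits on C4. C3 and C6 are methylene carbons. O1 links C3 to C5, and C5 carries the carbonyl oxygen. I write the step out: `N#CC[C:4]1=[C:2](C(F)(F)F)[CH2:3][O:1][C:5](=O)[CH2:6]1>>N#CC[C:4]([C:2](C(F)(F)F)=[CH2:3])=[CH2:6].O=[C:5]=[O:1]`.

As drawn, from left to right, this step is a retro-hetero-Diels-Alder loss of carbon dioxide from a 3,6-dihydro-2-pyranone to a diene.

I go through the bonds. C6-C5 breaks. C3-O1 breaks. C6-C4 rises to a double bond. C2-C3 rises to a double bond. O1-C5 rises to a double bond. C4-C2 drops to a single bond.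

Now the forecast. The forecaster pictured both sigma bonds breaking in one concerted motion. It reasoned that they would be stretched at the saddle point ahead of the diene's conjugation. It expected the ring to need a boat-like twist. The forecaster reasoned that the trifluoromethyl group would stabilise negative charge at C3 and bring the barrier down slightly, but it probably mistook the polarity, since C3 should bear partial positive charge as O1 leaves. The forecaster judged the cyanomethyl group a weaker perturbation. For the energy of the whole step, it expected the two gained pi bonds, carbon dioxide and translational freedom to pull the energy down. It expected the lost carbon-oxygen and carbon-carbon single bonds to offset much of that. The forecaster concluded that the products would end mildly below the reactant.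

I fix one convention: energies are given in electronic energy at ωB97M-V/def2-TZVP//B3LYP-D3(BJ)/def2-SVP in the gas phase, unless something else is named, and a barrier is counted from the reactant at its lowest located minimum. For the saddle point, the calculation arrives at a barrier in electronic energy above the reactant at its lowest located minimum at ωB97M-V/def2-TZVP//B3LYP-D3(BJ)/def2-SVP in the gas phase that comes to 45.6 kcal/mol. The blind forecast of 35.0 kcal/mol for the barrier in electronic energy above the reactant at its lowest located minimum at ωB97M-V/def2-TZVP//B3LYP-D3(BJ)/def2-SVP in the gas phase was 10.6 kcal/mol too low.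

I take the kinds of energy in turn. With zero-point energy I have a barrier in electronic energy with zero-point energy above the reactant at its lowest located minimum at ωB97M-V/def2-TZVP//B3LYP-D3(BJ)/def2-SVP in the gas phase that comes to 43.1 kcal/mol. Enthalpy gives a barrier in enthalpy above the reactant at its lowest located minimum at ωB97M-V/def2-TZVP//B3LYP-D3(BJ)/def2-SVP in the gas phase that comes to 43.1 kcal/mol. Free energy gives a barrier in free energy (harmonic, 1 atm) above the reactant at its lowest located minimum at ωB97M-V/def2-TZVP//B3LYP-D3(BJ)/def2-SVP in the gas phase that comes to 44.0 kcal/mol.

The treatment of low modes after Grimme places each vibration's entropy between that of a harmonic oscillator and that of a free rotor, nearer the rotor the softer the vibration, while zero-point energy and enthalpy stay harmonic. That treatment gives a barrier in free energy (low modes after Grimme, 1 atm) above the reactant at its lowest located minimum at ωB97M-V/def2-TZVP//B3LYP-D3(BJ)/def2-SVP in the gas phase that comes to 43.5 kcal/mol.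

I switch the standard state. The harmonic treatment now gives a barrier in free energy (harmonic, 1 M) above the reactant at its lowest located minimum at ωB97M-V/def2-TZVP//B3LYP-D3(BJ)/def2-SVP in the gas phase that comes to 44.0 kcal/mol. The Grimme treatment gives a barrier in free energy (low modes after Grimme, 1 M) above the reactant at its lowest located minimum at ωB97M-V/def2-TZVP//B3LYP-D3(BJ)/def2-SVP in the gas phase that comes to 43.5 kcal/mol.

Next I keep the geometries and change the level. On the geometries optimised at B3LYP-D3(BJ)/def2-SVP, the saddle point's and those of the minima on both sides, the barrier in electronic energy above the reactant at its lowest located minimum in the gas phase comes to 40.3 kcal/mol at B3LYP-D3(BJ)/def2-SVP, 37.8 kcal/mol at B3LYP-D3(BJ)/def2-TZVP, 48.2 kcal/mol at ωB97X-D/def2-SVP and 45.6 kcal/mol at ωB97M-V/def2-TZVP. For the basis set, set against B3LYP-D3(BJ)/def2-SVP, B3LYP-D3(BJ)/def2-TZVP//B3LYP-D3(BJ)/def2-SVP lowers the barrier, counted from the reactant at its lowest located minimum, by 2.5 kcal/mol, both in electronic energy in the gas phase. For the functional, set against B3LYP-D3(BJ)/def2-SVP, ωB97X-D/def2-SVP//B3LYP-D3(BJ)/def2-SVP raises the barrier, counted from the reactant at its lowest located minimum, by 7.8 kcal/mol, both in electronic energy in the gas phase.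

Now I follow the step to its end. The path closes with a reaction energy of -3.2 kcal/mol in electronic energy between the minima at the two ends of the path at ωB97M-V/def2-TZVP//B3LYP-D3(BJ)/def2-SVP in the gas phase. The geometry's own level has a reaction energy of -3.1 kcal/mol in electronic energy between the minima at the two ends of the path at B3LYP-D3(BJ)/def2-SVP in the gas phase. The separated products give a reaction energy of 0.3 kcal/mol in electronic energy between the separate, relaxed molecules of the two sides at ωB97M-V/def2-TZVP//B3LYP-D3(BJ)/def2-SVP in the gas phase. The blind forecast of -10.0 kcal/mol for the reaction energy in electronic energy between the separate, relaxed molecules of the two sides at ωB97M-V/def2-TZVP//B3LYP-D3(BJ)/def2-SVP in the gas phase was 10.3 kcal/mol too low.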